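The forecaster had the structures, the bonds that change, the level, the medium and the question. It had no number from the calculation. I begin where it began, with the drawing. The step I am reading is `c1cc([C:1]2(c3ccoc3)[N:9]=[N:6][CH2:5][S:3]2)co1>>c1cc([C-:1](c2ccoc2)[S+:3]=[CH2:5])co1.[N:9]#[N:6]`.

The step drawn here, read from left to right, is a loss of dinitrogen from a 2,5-dihydro-1,3,4-thiadiazole to a reactive thiocarbonyl ylide, which goes on to a thiirane in the Barton-Kellogg olefination.

I commit to the ring before anything else. It has five atoms: C1, N9, N6, C5 and S3. S3 stands between C1 and C5. N9 is double-bonded to N6. C1 carries two furan rings. C5 is a bare methylene. Two bonds break: C5-N6 and N9-C1. The two nitrogen atoms leave as dinitrogen, and N6-N9 goes from double to triple as drawn. C5-S3 rises to a double bond in the ylide. The sulfur stays bonded to both carbons.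

Now the reasoning from those structures. The forecaster reasoned that the two carbon ends would behave very differently. It reasoned that the furan rings on C1 could spread negative charge as N9-C1 lengthened. The forecaster thought the bare methylene at C5 would gain little from early loosening. The forecaster expected N9-C1 to be considerably more stretched than C5-N6 at the transition state. That gave it a guessed length for each breaking bond.

Then the position on the path. The forecaster judged the product side to lie far below the transition state. It reasoned that the bonds would need only modest lengthening before the nitrogen molecule began to depart. The forecaster concluded that the transition state should be early, with both breaking bonds still short of full separation.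

Then the height. The forecaster thought the two furan rings would bring the barrier down relative to an unsubstituted ring. It reasoned that rings of this type should give up nitrogen under gentle warming. The forecaster guessed its barrier on those grounds.

Now the calculation. I want the saddle point itself. The optimised structure has a single imaginary frequency of 454i cm-1. The path has a single stage.

I take the bonds one at a time, starting with the methylene side. The ring holds C5-N6 at 1.47 Å at the reactant end of the path. The saddle point has C5-N6 at 1.89 Å at the transition state. The forecast of 1.95 Å for C5-N6 was 0.06 Å too long, which counts as a hit.

Now the other breaking bond, the one on the carbon with the furan rings. The ring holds N9-C1 at 1.52 Å at the reactant end of the path. The saddle point has N9-C1 at 2.16 Å at the transition state. The forecast of 2.20 Å for N9-C1 was 0.04 Å too long, which counts as a hit.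

What does the motion across the saddle look like? C5-N6 makes up 85% of the stretching of the two breaking bonds in the imaginary mode, and N9-C1 makes up 15% of the stretching of the two breaking bonds in the imaginary mode.

How far have the bonds come? I need a measure for that. By bond order is meant the Wiberg bond order in the IAO basis, by charge the IAO charge, at B3LYP-D3(BJ)/def2-SVP. The saddle point shows a C5-N6 bond order of 0.54 at the transition state and an N9-C1 bond order of 0.37. Around those two stand a C5-S3 bond order of 1.18, a C1-S3 bond order of 1.13 and an N6-N9 bond order of 2.46. Now the same two breaking bonds as progress. C5-N6 has made 47% of its change in bond order. N9-C1 has made 61% of its change in bond order. On average the two breaking bonds stand at 54% of their change in bond order. On the place of the saddle point along the path, the blind forecast that the transition state would be early does not hold: this is a central transition state.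

One question remains: how high is the climb? I fix the terms for the energies. The level is ωB97M-V/def2-TZVP//B3LYP-D3(BJ)/def2-SVP in the gas phase and the energies are given in electronic energy, unless something else is named; a barrier is counted from the minimum at the reactant end of the path. The step as a whole carries a -3.1 kcal/mol reaction energy in electronic energy between the minima at the two ends of the path at ωB97M-V/def2-TZVP//B3LYP-D3(BJ)/def2-SVP in the gas phase. For the barrier, I line up the methods. On the geometries optimised at B3LYP-D3(BJ)/def2-SVP, the saddle point's and those of the minima on both sides, the barrier in electronic energy above the minimum at the reactant end of the path in the gas phase comes to 19.2 kcal/mol at B3LYP-D3(BJ)/def2-SVP, 26.1 kcal/mol at M06-2X/6-31G(d), 25.1 kcal/mol at PBE0-D3(BJ)/def2-SVP, 26.3 kcal/mol at ωB97X-D/6-311+G(d,p) and 24.9 kcal/mol at ωB97M-V/def2-TZVP. The blind forecast of 24.0 kcal/mol for the barrier in electronic energy above the minimum at the reactant end of the path at ωB97M-V/def2-TZVP//B3LYP-D3(BJ)/def2-SVP in the gas phase was 0.9 kcal/mol too low, which counts as a hit.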